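On seeing `[CH:4]#[N+:2][NH-:3].C/[CH:5]=[CH:7]\[N+](=O)[O-]>>C[C@@H:5]1[NH:3][N:2]=[CH:4][C@@H:7]1[N+](=O)[O-]`, the forecaster reasoned that a nucleophilic nitrogen end on the left-hand molecule would meet a strongly electrophilic alkene. The step drawn here, read from left to right, is a 1,3-dipolar cycloaddition of a nitrile imine to an alkene. Partner A is `[CH:4]#[N+:2][NH-:3]`, which bears N2, N3 and C4, and partner B is `C/[CH:5]=[CH:7]\[N+](=O)[O-]`, which bears C5 and C7. Read off the drawing, C4 carries one hydrogen and is joined to N2 by a triple bond, N2 carries a formal positive charge, and N3 carries one hydrogen and a formal negative charge. In the other molecule, C5 bears the methyl group, C7 bears the nitro group, and the two carbons are joined by a double bond. Two bonds form, C4-C7 and N3-C5. The C7-C5 double bond drops to a single bond, and the C4-N2 triple bond drops to a double bond. The product is a ring of five atoms, C5, N3, N2, C4 and C7, with the methyl group on C5 and the nitro group on C7.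

For the barrier, the forecaster reasoned that such a pairing should make the electronic climb easy. It reasoned that bringing two molecules together into one ordered ring would cost a large entropy term at room temperature. The methyl group on C5 should add slightly to the barrier, and the pairing of C4 with C7, the less electrophilic carbon, should also keep it from being very low. The forecaster expected the empty frontier orbital of the alkene to be concentrated on C5. It reasoned that N3 would attack that carbon, so that N3-C5 would be clearly more advanced at the transition state. The forecaster assumed that C4-C7 would lag, since charge at C7 would be delocalized into the nitro group. The forecaster judged that an exothermic ring closure with fairly long forming bonds would make the transition state central, neither like the product nor like the reactants.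

For the height of the climb, unless something else is named, barriers are counted from the separated molecules and given in free energy (low modes after Grimme, 1 M), in the gas phase, at ωB97M-V/def2-TZVP//B3LYP-D3(BJ)/def2-SVP. The optimised structures give a barrier of 2.1 kcal/mol at B3LYP-D3(BJ)/def2-SVP in the gas phase, in electronic energy, above the separated molecules. Next, with the saddle point and the minima on both sides kept as optimised at B3LYP-D3(BJ)/def2-SVP, the barrier in free energy (low modes after Grimme, 1 M) above the separated molecules in the gas phase comes to 13.9 kcal/mol at B3LYP-D3(BJ)/def2-SVP, 17.8 kcal/mol at M06-2X/def2-TZVP, 13.1 kcal/mol at PBE0-D3(BJ)/def2-SVP, 19.1 kcal/mol at ωB97X-D/def2-TZVP and 17.0 kcal/mol at ωB97M-V/def2-TZVP. The blind forecast of 22.0 kcal/mol for the barrier in free energy (low modes after Grimme, 1 M) above the separated molecules at ωB97M-V/def2-TZVP//B3LYP-D3(BJ)/def2-SVP in the gas phase lies 5.0 kcal/mol over the calculated value. For the whole step, the calculation has a -50.8 kcal/mol reaction energy at ωB97M-V/def2-TZVP//B3LYP-D3(BJ)/def2-SVP in the gas phase, in free energy (low modes after Grimme, 1 M), between the separate, relaxed molecules of the two sides.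

What does each partner pay to reach the saddle point? The electronic distortion energy of partner A at B3LYP-D3(BJ)/def2-SVP in the gas phase, 12.0 kcal/mol, is larger than that of partner B, 5.0 kcal/mol. The two partners then meet with an electronic interaction energy of -15.0 kcal/mol between the two distorted partners at the transition state at B3LYP-D3(BJ)/def2-SVP in the gas phase. Among the frontier orbitals, partner A has the HOMO of partner A at -6.5 eV at B3LYP-D3(BJ)/def2-SVP, and partner B has the LUMO of partner B at -2.5 eV at B3LYP-D3(BJ)/def2-SVP. The gap from the HOMO of partner B to the LUMO of partner A at B3LYP-D3(BJ)/def2-SVP, 7.3 eV, is larger than the gap from the HOMO of partner A to the LUMO of partner B at B3LYP-D3(BJ)/def2-SVP, 4.1 eV.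

The saddle point itself has a single imaginary frequency of 400i cm-1. C4-C7 makes up 60% of the stretching of the two forming bonds in the imaginary mode, and N3-C5 makes up 40% of the stretching of the two forming bonds in the imaginary mode. The optimised structure has C4-C7 measuring 2.33 Å at the transition state. The forecast of 2.45 Å for C4-C7 is 0.12 Å longer than the calculated value and counts as a hit. It also has N3-C5 measuring 2.27 Å. The forecast of 2.10 Å for N3-C5 is 0.17 Å shorter than the calculated value. The product has C4-C7 measuring 1.50 Å at the product end of the path and N3-C5 measuring 1.47 Å.

For the electrons at the saddle point, charges are IAO charges and bond orders are Wiberg bond orders in the IAO basis, at B3LYP-D3(BJ)/def2-SVP. Between the two molecules, partner A has given up 0.10 e of charge at the transition state, and partner B has taken up 0.10 e of charge at the transition state. The forming bonds carry a bond order of 0.24 for C4-C7 at the transition state and a bond order of 0.28 for N3-C5. Among the bonds inherited from the reactants stand a bond order of 2.17 for C4-N2, a bond order of 1.55 for C7-C5 and a bond order of 1.45 for N2-N3. Along the path the bonds change in one stage. On the progress of the new bonds, C4-C7 has made 24% of its change in bond order at the transition state, and N3-C5 has made 28% of its change in bond order. The two forming bonds have made 26% of their change in bond order on average. Set side by side, N3-C5 and C4-C7 are about equally far along at the transition state. The two bonds are thus more evenly advanced than in the blind forecast, which put N3-C5 clearly ahead. As to the place of the saddle point on the path, the blind forecast that the transition state would be central does not hold: this is an early transition state.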